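Start with the groups at the reacting atoms, and keep the drawing in front of you: `C[N+:3](C)([CH2:2][CH3:7])[CH-:6][c:9]1ccc(C#N)cc1>>[CH2:7]=[CH2:2].C[N:3](C)[CH2:6][c:9]1ccc(C#N)cc1`. As drawn, from left to right, this step is an alpha',beta elimination of a free ammonium ylide over five centres, the ylide carbon taking the beta hydrogen, giving an alkene and a tertiary amine. What do you see on the left? You see one overall neutral molecule with two formal charges on neighbouring atoms: the plus on N3, the minus on C6. Two methyl groups sit on N3, and so does an ethyl group. The methylene carbon of that ethyl group is C2, bonded to N3, and its methyl carbon is C7, which holds H7. C6 carries one hydrogen and a benzene ring, joined through C9, and the ring has a cyano group para to C9. And on the right? You find two molecules. One is ethene, built on C7 and C2. The other is the tertiary amine, which holds N3 and the benzylic carbon C6, both without a formal charge. Which bonds are new? H7-C6 forms, and C6 is now a methylene carbon. C7-C2 rises to a double bond. Which bonds are gone? H7-C7 breaks, and C2-N3 breaks, which leaves C7 and C2 as the two carbons of the ethene. How many centres does the drawing use? Count them along the chain: H7, C6, N3, C2 and C7. Throughout this class one molecule becomes two; for both reaction energies the reactant side's energy is taken off the product side's: a difference between the separate, relaxed molecules of the two sides; energies, geometries and harmonic frequencies alike come from B3LYP-D3(BJ)/def2-SVP, gas phase. The correction of this step is -3.7 kcal/mol: its reaction energy is -20.1 kcal/mol in electronic energy and -23.8 kcal/mol with zero-point energy. Every vibration keeps some energy even at absolute zero, its zero-point energy; where one molecule splits, some of its vibrations turn into translation and rotation of the two parts, which takes from the product side's zero-point energy. Class aside, over 8,144 computed steps in which one molecule becomes two, none larger than 24 non-hydrogen atoms, the median correction is -3.8 kcal/mol, four in five from -5.0 kcal/mol to -2.4 kcal/mol; where no class is known, take 3.8 kcal/mol off the electronic reaction energy and keep a margin of 1.4 kcal/mol. Within the class, over 34 counted steps, the correction has its median at -3.4 kcal/mol; -3.7 kcal/mol to -3.0 kcal/mol holds four of five; the step told here stands at the lower end of that range. The reaction energy with zero-point energy of a further step of this class is estimated by its electronic reaction energy less 3.4 kcal/mol, the margin being 0.4 kcal/mol (how far that range reaches from its median); such a margin covers the correction alone and says nothing of how accurate either reaction energy is. On this step the coarser rule gives -23.9 kcal/mol against -23.8 kcal/mol computed: 0.1 kcal/mol apart, inside the coarser rule's margin of 1.4 kcal/mol. With the class known, -20.1 kcal/mol less 3.4 kcal/mol comes to -23.5 kcal/mol, which leaves 0.3 kcal/mol to the computed -23.8 kcal/mol, inside the class's margin of 0.4 kcal/mol; here the coarser rule comes nearer.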